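On seeing `COC(=O)[N-:2]/[N+:7](C)=[N:4]/C.C1C[CH:1]=[CH:6]O1>>COC(=O)[N:2]1[N:7](C)[N:4](C)[C@@H:1]2CCO[C@H:6]12`, the forecaster reasoned that the ester group on N2 would pull negative charge away from that end of the dipole and leave it the less nucleophilic terminus. The step drawn here, read from left to right, is a 1,3-dipolar cycloaddition of an azimine to an alkene. Partner A is `C/[N:4]=[N+:7](\C)[N-:2]C(=O)OC`, which bears N2, N4 and N7, and partner B is `[CH:1]1=[CH:6]OCC1`, which bears C1 and C6.

The three nitrogens form a chain with N7 in the middle, and N7 carries a methyl group and the formal positive charge. N2 carries the ester group and the formal negative charge, while N4 carries a methyl group. In partner B the double bond joins C1 and C6 inside a ring of five atoms; C6 is bonded to the ring oxygen and C1 to a methylene. As drawn, N4-C1 and N2-C6 form, so a new ring closes that contains all three nitrogens and both carbons. N4-N7 and C1-C6 each drop to a single bond. The product has two rings that share C1-C6, and C6 bears both the ring oxygen and N2.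

The forecaster thought that N4 would keep more of the nucleophilic character of a terminal nitrogen, with only a methyl group on it. It reasoned that the ring oxygen would donate into the double bond, that C1 would be the electron-rich end and that C6 could tolerate positive character. The forecaster concluded that pairing N4 with C1 and N2 with C6 would set up no large polarity gradient, and that the inherent reactivity of the dipole should carry the reaction. The free-energy barrier was thought to be inflated by the cost of bringing two molecules together. The forecaster expected N4-C1 to be the shorter of the forming bonds at the transition state, since N4 would be the more nucleophilic nitrogen and C1 the more exposed carbon. N2-C6 was thought to stay longer, since it would link the oxygen-bearing carbon to the nitrogen deactivated by the ester group. The forecaster concluded that the transition state would be central, with both forming bonds still long and the ring only partly developed.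

In the calculation, the path has a single stage. At the transition state the reacting atoms form a ring of five atoms in the exo arrangement, with the rest of the ring that holds C1 and C6 pointing away from N7, the dipole's middle atom. The optimised structure has N4-C1 measuring 2.14 Å at the transition state; the forecast of 2.15 Å for N4-C1 came out 0.01 Å too long, which counts as a hit. Along the path this bond reaches N4-C1 measuring 1.46 Å at the product end of the path. Across the new ring stands N2-C6 measuring 2.21 Å at the transition state. The forecast of 2.35 Å for N2-C6 came out 0.14 Å too long, which counts as a hit. The same bond comes to N2-C6 measuring 1.46 Å at the product end of the path.

Bond orders give a second view of the saddle point, and the charges are IAO charges and the bond orders are of Wiberg's kind, in the IAO basis, at B3LYP-D3(BJ)/def2-SVP. The forming bonds carry a bond order of 0.37 for N4-C1 at the transition state and a bond order of 0.27 for N2-C6. The bonds already present in the partners carry a bond order of 1.34 for N4-N7, a bond order of 1.18 for N7-N2 and a bond order of 1.42 for C1-C6. Expressed as progress, N4-C1 stands at 38% of its change in bond order, and N2-C6 stands at 29% of its change in bond order. On average the two forming bonds stand at 33% of their change in bond order. The blind forecast that the transition state would be central does not hold: the saddle point is early.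

Next comes the flow of charge between the partners. Partner A has taken up 0.15 e of charge at the transition state, and partner B has given up 0.15 e of charge at the transition state. At the reacting atoms, each value stands beside its counterpart in the reactant. One end of the dipole shows N2 with a charge of -0.33 e at the reactant end of the path and N2 with a charge of -0.29 e at the transition state. Its other end shows N4 with a charge of -0.21 e at the reactant end of the path and N4 with a charge of -0.19 e at the transition state. Partner B shows C1 with a charge of -0.25 e at the reactant end of the path and C1 with a charge of -0.19 e at the transition state. Its second carbon shows C6 with a charge of 0.06 e at the reactant end of the path and C6 with a charge of 0.12 e at the transition state.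

The energies remain. Energies are given in free energy (harmonic, 1 atm) at ωB97M-V/def2-TZVP//B3LYP-D3(BJ)/def2-SVP in the gas phase, unless something else is named, and a barrier is counted from the separated molecules. Bending the two partners into their saddle-point shapes has a price. The electronic distortion energy of partner A at B3LYP-D3(BJ)/def2-SVP in the gas phase, 9.1 kcal/mol, is larger than that of partner B, 6.7 kcal/mol. Set against that distortion stands an electronic interaction energy of -14.1 kcal/mol between the two distorted partners at the transition state at B3LYP-D3(BJ)/def2-SVP in the gas phase. Across the whole step the calculation places a reaction energy of -29.4 kcal/mol in free energy (harmonic, 1 atm) between the separate, relaxed molecules of the two sides at ωB97M-V/def2-TZVP//B3LYP-D3(BJ)/def2-SVP in the gas phase. For the climb to the transition state, the computed figure is a barrier in free energy (harmonic, 1 atm) above the separated molecules at ωB97M-V/def2-TZVP//B3LYP-D3(BJ)/def2-SVP in the gas phase that comes to 24.3 kcal/mol. The blind forecast of 23.0 kcal/mol for the barrier in free energy (harmonic, 1 atm) above the separated molecules at ωB97M-V/def2-TZVP//B3LYP-D3(BJ)/def2-SVP in the gas phase came out 1.3 kcal/mol too low, which counts as a hit.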